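A careful reader begins with what is drawn and trusts nothing else yet: `COC(=O)C[C:5]1([Se@@:2](C)=[O:7])CC[CH2:4]1>>COC(=O)C[C:5]1=[CH:4]CC1.C[Se:2][OH:7]`. What sits on the atoms that react? C5 belongs to a four-membered ring and carries two groups: the selenium atom Se2 and a methylene that leads on to the methyl ester group. Se2 carries a methyl group and the oxygen O7. Beside C5 in the ring stands C4, and C4 carries the hydrogen H4.

Which bonds have to change? Across the arrow, H4-O7 forms, H4-C4 and C5-Se2 break, Se2-O7 drops to a single bond, and C4-C5 rises to a double bond. The step drawn here, read from left to right, is a selenoxide syn elimination.

A drawing holds no energy, so what has to be known next? First, where the geometries come from. The saddle point and the minima on both sides were optimised at B3LYP-D3(BJ)/def2-SVP, and B3LYP/6-31G(d) and ωB97X-D/def2-TZVP enter as single points on those geometries. How high is this saddle point, then, and how much of the answer belongs to the level named? The setting, unless another is named: electronic energy, B3LYP-D3(BJ)/def2-SVP, the gas phase, with a barrier measured from the reactant at its lowest located minimum.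

Take the two single-point levels one at a time and ask for the shift alone. For the first of them, with B3LYP-D3(BJ)/def2-SVP as the reference, B3LYP/6-31G(d)//B3LYP-D3(BJ)/def2-SVP gives a barrier, counted from the reactant at its lowest located minimum, that is 1.7 kcal/mol higher, in electronic energy in the gas phase. And for the second? With B3LYP-D3(BJ)/def2-SVP as the reference, ωB97X-D/def2-TZVP//B3LYP-D3(BJ)/def2-SVP gives a barrier, counted from the reactant at its lowest located minimum, that is 8.3 kcal/mol higher, in electronic energy in the gas phase.

A shift is only a difference, so what are the barriers themselves? With the saddle point and the minima on both sides kept as optimised at B3LYP-D3(BJ)/def2-SVP, the barrier in electronic energy above the reactant at its lowest located minimum in the gas phase comes to 18.7 kcal/mol at B3LYP-D3(BJ)/def2-SVP, 20.4 kcal/mol at B3LYP/6-31G(d) and 27.0 kcal/mol at ωB97X-D/def2-TZVP.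

One more quantity remains to be checked: how do the two sides of the step compare once the products have separated? Begin with the level of the geometries, where the step has a reaction energy that comes to 8.3 kcal/mol in electronic energy between the separate, relaxed molecules of the two sides at B3LYP-D3(BJ)/def2-SVP in the gas phase. The next entry is a reaction energy that comes to 0.0 kcal/mol in electronic energy between the separate, relaxed molecules of the two sides at B3LYP/6-31G(d)//B3LYP-D3(BJ)/def2-SVP in the gas phase. The last entry is a reaction energy that comes to 7.2 kcal/mol in electronic energy between the separate, relaxed molecules of the two sides at ωB97X-D/def2-TZVP//B3LYP-D3(BJ)/def2-SVP in the gas phase.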